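`COC(C[S:3]C)OC.C=C[CH2:7][Cl:4]`

S3 sits between a methyl group and a methylene group, and that methylene is joined to a carbon bearing two methoxy groups and a hydrogen. C7 is a methylene carbon with Cl4 on one side and a vinyl group on the other. The whole step as drawn is `COC(C[S:3]C)OC.C=C[CH2:7][Cl:4]>>C=C[CH2:7][S@+:3](C)CC(OC)OC.[Cl-:4]`.

The step drawn here, read from left to right, is a bimolecular alkylation of a sulfide by an alkyl halide to a sulfonium salt.

S3-C7 forms and C7-Cl4 breaks. On the right of the arrow, S3 bears a formal positive charge and three carbon neighbours, and Cl4 stands alone as a chloride anion.

From these structures one would expect the neutral sulfur to attack C7 while chloride leaves. The forecaster reasoned that the vinyl group next to C7 would help the transition state. It reasoned that the methoxy groups would pull some density from S3 and dull it slightly. The forecaster argued that two neutral partners would still pay for separating charge. It judged that the barrier should lie in the range of neutral sulfides meeting activated halides.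

The forecaster reasoned that a large soft sulfur and a good leaving group would let C7-Cl4 change earlier than S3-C7. It reasoned that charge separation would be only partial at the saddle point, so the transition state should be central. The forecaster pictured a displacement in a single stage with no intermediate.

For all that comes next, energies are given in electronic energy at B3LYP-D3(BJ)/ma-def2-SVP (with p functions on hydrogen) in a conductor-like polarizable continuum model of acetonitrile, unless something else is named, and a barrier is counted from the complex of the two partners; the geometries were optimised in that medium too. Where bonds are weighed, the bond orders are of Wiberg's kind, in the IAO basis.

The atoms to watch are S3, C7 and Cl4. 4% into the stretch of the path in which the bonds change, the electronic energy at B3LYP-D3(BJ)/ma-def2-SVP (with p functions on hydrogen) in a conductor-like polarizable continuum model of acetonitrile stands at 3.1 kcal/mol above the complex of the two partners; S3-C7 is 3.05 Å long (bond order 0.04), C7-Cl4 is 1.99 Å long (0.81).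

How high is the pass between the two ends of the path? The calculation finds a barrier in electronic energy above the complex of the two partners at B3LYP-D3(BJ)/ma-def2-SVP (with p functions on hydrogen) in a conductor-like polarizable continuum model of acetonitrile that comes to 9.9 kcal/mol. Beside it stands a barrier in electronic energy above the complex of the two partners at ωB97M-V/def2-TZVP//B3LYP-D3(BJ)/ma-def2-SVP (with p functions on hydrogen) in a conductor-like polarizable continuum model of acetonitrile that comes to 19.9 kcal/mol. On the height, the blind forecast of 20.0 kcal/mol for the barrier in electronic energy above the complex of the two partners at B3LYP-D3(BJ)/ma-def2-SVP (with p functions on hydrogen) in a conductor-like polarizable continuum model of acetonitrile was 10.1 kcal/mol too high.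

Where does the transition state lie? The transition state lies at 44% of the stretch of the path in which the bonds change. On its position, the blind forecast that the transition state would be central holds: judged by how far the bond changes have come, the transition state is central.

Looking at the two changing bonds there, at the transition state, S3-C7 is less advanced than C7-Cl4. As for the sequence, the blind forecast that C7-Cl4 would change before S3-C7 along the path has the numbers leaning in its favour: they put C7-Cl4 ahead, though not by enough on every measure for a firm call.

What shape has the path as a whole? The forecast that the path would run in one stage holds: the path has a single stage.

The bonds to read once more are S3-C7 and C7-Cl4. 99% into the stretch of the path in which the bonds change, the electronic energy at B3LYP-D3(BJ)/ma-def2-SVP (with p functions on hydrogen) in a conductor-like polarizable continuum model of acetonitrile stands at 1.9 kcal/mol below the complex of the two partners; S3-C7 is 2.00 Å long (bond order 0.83), C7-Cl4 is 3.05 Å long (0.03).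

The point at 99% of that stretch is not the path's end: its energy stands 5.8 kcal/mol above the minimum at the product end of the path. The step has a reaction energy of -7.7 kcal/mol in electronic energy between the minima at the two ends of the path at B3LYP-D3(BJ)/ma-def2-SVP (with p functions on hydrogen) in a conductor-like polarizable continuum model of acetonitrile.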